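Take the drawing: `CC(C)C/[N:3]=[CH:8]/[CH:1]=[C:6](/C)[CH3:2]>>CC(C)C[NH:3]/[CH:8]=[CH:1]\[C:6](C)=[CH2:2]`. N3 carries an isobutyl group and is doubly bonded to C8. C8 bears one hydrogen and is joined to C1. C1 is doubly bonded to C6, and C6 holds two methyl groups, one of which is C2, with H2 on it. On the right of the arrow, the former H2 stands on N3. H2-N3 forms and H2-C2 breaks. C2-C6 rises to a double bond, C1-C8 rises to a double bond, C6-C1 drops to a single bond and C8-N3 drops to a single bond.

The step drawn here, read from left to right, is a [1,5] sigmatropic shift of hydrogen from a methyl group, cis to the imine carbon and facing the lone pair of nitrogen, to the nitrogen of a 1-azadiene, giving a dienamine.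

The saddle point and the minima on both sides were optimised at B3LYP-D3(BJ)/def2-SVP, and every other level named below is a single point on those geometries. A sceptic has three things to ask. How high is the barrier for this hydrogen shift? What number does each of the other levels give for it? And what separates the two ends of the step?

The setting, unless another is named: electronic energy, B3LYP-D3(BJ)/def2-SVP, the gas phase, with a barrier measured from the reactant at its lowest located minimum.

The height comes first, at the level that located the saddle point. The step faces a barrier of 25.5 kcal/mol at B3LYP-D3(BJ)/def2-SVP in the gas phase, in electronic energy, above the reactant at its lowest located minimum. What does the energy look like with the dispersion term left out? That single point brings a barrier of 26.7 kcal/mol at B3LYP/def2-SVP//B3LYP-D3(BJ)/def2-SVP in the gas phase, in electronic energy, above the reactant at its lowest located minimum. What of ωB97X-D/def2-SVP, a level with another name in front of the basis set? Here the step faces a barrier of 26.6 kcal/mol at ωB97X-D/def2-SVP//B3LYP-D3(BJ)/def2-SVP in the gas phase, in electronic energy, above the reactant at its lowest located minimum. And what of ωB97X-D/6-311+G(d,p), where the basis set changes as well? This last single point brings a barrier of 27.9 kcal/mol at ωB97X-D/6-311+G(d,p)//B3LYP-D3(BJ)/def2-SVP in the gas phase, in electronic energy, above the reactant at its lowest located minimum.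

The two ends of the step need numbers of their own, taken in the same sequence of levels. The optimised minima carry a 3.6 kcal/mol reaction energy at B3LYP-D3(BJ)/def2-SVP in the gas phase, in electronic energy, between the reactant and the product, each at its lowest located minimum. The single point with the dispersion term left out brings a 4.7 kcal/mol reaction energy at B3LYP/def2-SVP//B3LYP-D3(BJ)/def2-SVP in the gas phase, in electronic energy, between the reactant and the product, each at its lowest located minimum. The next one brings a 3.7 kcal/mol reaction energy at ωB97X-D/def2-SVP//B3LYP-D3(BJ)/def2-SVP in the gas phase, in electronic energy, between the reactant and the product, each at its lowest located minimum. The last one brings a 3.6 kcal/mol reaction energy at ωB97X-D/6-311+G(d,p)//B3LYP-D3(BJ)/def2-SVP in the gas phase, in electronic energy, between the reactant and the product, each at its lowest located minimum.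

One question remains: how far does each barrier stand from that of the geometry's own level, and in which direction? The dispersion term has its own answer.

At B3LYP-D3(BJ)/def2-SVP, in electronic energy, the D3(BJ) dispersion term lowers the barrier, counted from the reactant at its lowest located minimum, by 1.2 kcal/mol.

Now the two other levels, each set against the geometry's own. Taking them in the sequence used above, from B3LYP-D3(BJ)/def2-SVP to ωB97X-D/def2-SVP//B3LYP-D3(BJ)/def2-SVP the barrier, counted from the reactant at its lowest located minimum, rises by 1.1 kcal/mol; both barriers are in electronic energy in the gas phase. For the remaining level, from B3LYP-D3(BJ)/def2-SVP to ωB97X-D/6-311+G(d,p)//B3LYP-D3(BJ)/def2-SVP the barrier, counted from the reactant at its lowest located minimum, rises by 2.4 kcal/mol; both barriers are in electronic energy in the gas phase.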